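Look at the step with me, as it is drawn: `COC(OC)/[C:9]([CH:1]=[CH2:6])=[CH:7]/[CH:4]=[C:5]=O>>COC(OC)[C:9]1=[CH:1][CH2:6][C:5](=O)[CH:4]=[CH:7]1`. As drawn, from left to right, this step is a six-electron ring closure of a dienylketene to a cyclohexa-2,4-dienone. What sits at the two atoms that meet? C5 is the ketene carbon, and it bears the oxygen. C6 is a methylene end with no substituent on it. And the atoms beside them? C1, next to C6, and C4, next to C5, each carry one hydrogen. Where is the large group of this molecule? The dimethoxymethyl group stands on C9, and C9 is bonded to C1. What, then, is each molecule? On the left you have an open chain, with the ketene at one end and the methylene at the other. On the right you have a six-membered carbon ring, a ketone with two carbon-carbon double bonds in it, and the dimethoxymethyl group is now a substituent on that ring. Which bond is new on the product side? C5-C6 forms, and it closes the ring. Which bonds are gone? As drawn, no pair of atoms loses its bond altogether. What you do see is a change of bond type along the chain. C5-C4 drops to a single bond, C7-C9 drops to a single bond, and C1-C6 drops to a single bond. C4-C7 rises to a double bond, and C9-C1 rises to a double bond. The class is one in which one molecule becomes another; a single level serves throughout, B3LYP-D3(BJ)/def2-SVP in the gas phase, for geometries and harmonic frequencies too; both reaction energies are differences between the reactant and the product, each at its lowest located minimum, product side less reactant side. This step's reaction energy: -24.1 kcal/mol in electronic energy, -22.4 kcal/mol with zero-point energy; the correction is +1.7 kcal/mol. Every vibration keeps some energy even at absolute zero, its zero-point energy; as many molecules leave as entered, and what changes is how stiff the vibrations are. Over 14,077 computed steps of every class in which one molecule becomes another (up to 26 non-hydrogen atoms), the median correction is 0.0 kcal/mol, four in five from -0.9 kcal/mol to +1.8 kcal/mol; without a class to go by, the estimate is the electronic reaction energy itself, give or take 1.8 kcal/mol. Counting this class alone, 127 steps give a median correction of +1.8 kcal/mol, four in five between +1.6 kcal/mol and +2.3 kcal/mol; this step lies inside that range. To estimate the reaction energy with zero-point energy of a further step of this class, add 1.8 kcal/mol to its electronic reaction energy and allow 0.5 kcal/mol, that range's farthest reach from its median; what the margin covers is the correction's spread, not the error of a reaction energy. Here the rule by the count of molecules leaves -24.1 kcal/mol as it stands, and the calculation gives -22.4 kcal/mol: a gap of 1.7 kcal/mol, inside that rule's margin of 1.8 kcal/mol. Worked with the class's median, -24.1 kcal/mol plus 1.8 kcal/mol comes to -22.3 kcal/mol, 0.1 kcal/mol from the computed -22.4 kcal/mol, inside the class's margin of 0.5 kcal/mol; here the class's rule comes nearer.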